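`O=[CH:5][NH:2][C:4](O)=[O:9]`

C5-O9 has to be made and N2-C5 has to be broken, and you read both off the reaction as drawn: `O=[CH:5][NH:2][C:4](O)=[O:9]>>[H]/[N:2]=[C:4](\O)[O:9][CH:5]=O`. A carbon-oxygen bond forms, a carbon-nitrogen bond breaks, a carbon-nitrogen single bond becomes a double bond and a carbon-oxygen double bond becomes a single bond: this pattern the step shares with the other members of its class, steps that start from one molecule, all from two public data sets, all recomputed alike. For the class it counts which bonds change and which of them share an atom, nothing else in the molecule; no member has more than 10 non-hydrogen atoms.

What do you have at the start? You have an open chain with one nitrogen in the middle. N2 carries one hydrogen and two carbons. On one side stands C5, a formyl carbon with its own hydrogen and a double bond to an oxygen that bears no label in the change. On the other side stands C4, which bears a hydroxyl group and a double bond to O9. Which group changes its place? The formyl group does: C5 starts on N2 and ends on O9. At the saddle point, N2, C4, O9 and C5 form a ring of four atoms. What else has to give? In the same step, N2-C4 rises to a double bond and C4-O9 drops to a single bond. And what does the product bear at these atoms? N2 now has its hydrogen and the double bond to C4. C4 holds the hydroxyl group and O9, and O9 links C4 to the formyl carbon C5. No formal charge stands on either side.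

Geometries from B3LYP-D3(BJ)/def2-SVP; on them electronic energies in the gas phase, barriers from the minimum at the reactant end of the path. This step's barrier reads 49.5 kcal/mol at B3LYP/def2-SVP and 49.7 kcal/mol at B3LYP-D3(BJ)/def2-SVP, a move by +0.2 kcal/mol. The 122 steps of its class computed alike show +0.3 kcal/mol in the median for that change, eight of ten between -0.5 kcal/mol and +1.0 kcal/mol: this step lies inside that span. In the median the class hardly moves, by +0.3 kcal/mol: what matters is the allowance; the barrier at B3LYP-D3(BJ)/def2-SVP of a next step computed alike is estimated by its barrier at B3LYP/def2-SVP with the class's median added, give or take 0.8 kcal/mol: the sum lay that near in eight of ten or more of the steps counted. 0.2 kcal/mol is this step's miss with nothing added, 0.1 kcal/mol its miss with the median added (49.5 kcal/mol gives 49.8 kcal/mol, against 49.7 kcal/mol at B3LYP-D3(BJ)/def2-SVP); the second is within the allowance. The 122 steps counted include this step.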